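`O=[c:7]1[o:5][c:3](-c2ccc(C3CCCC3)cc2)[n:8][s:4]1`

Start with the five-membered ring of this reactant and ask what hangs on it. C3 carries a benzene ring, and that benzene ring bears a cyclopentyl group at its para position. C7 carries a carbonyl oxygen outside the ring. The other three ring atoms, O5, N8 and S4, carry nothing beyond their ring bonds. Walk round the ring and you go from C7 to O5, on to C3, on to N8, on to S4 and back to C7. So C3 has O5 and N8 as its ring neighbours, and C7 has O5 and S4.

Here is the whole reaction as drawn: `O=[c:7]1[o:5][c:3](-c2ccc(C3CCCC3)cc2)[n:8][s:4]1>>O=[C:7]=[O:5].c1cc([C:3]#[N+:8][S-:4])ccc1C1CCCC1`.

What leaves the ring? Compare the two sides, and you see that C7, O5 and the carbonyl oxygen appear on the right as carbon dioxide, `O=[C:7]=[O:5]`. All the other atoms stay in the second product, `[S-:4][N+:8]#[C:3]c1ccc(C2CCCC2)cc1`, a nitrile sulfide. How many bonds have to break? Two: C3-O5 breaks, and S4-C7 breaks. Does a new bond form between atoms that were apart? No, this step only takes a molecule apart. What becomes of the bonds that survive? C7-O5 rises to a double bond, and that gives carbon dioxide its second carbon-oxygen double bond. C3 and N8, joined by a double bond in the ring, are joined by a triple bond in the nitrile sulfide. There N8 bears a formal plus charge and S4 a formal minus charge, with S4 at the end of the chain. The benzene ring stays on C3 on both sides, and the cyclopentyl group stays where it was.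

How high is the barrier of this step?

Energies are electronic, at B3LYP-D3(BJ)/def2-SVP; the barrier is counted from the minimum at the reactant end of the path; each number in a solvent rests on single points at the gas-phase geometries and is set against the gas phase; 0.5 kcal/mol or less counts as about the same. For this loss of carbon dioxide the calculation finds a barrier of 33.4 kcal/mol in the gas phase. For acetonitrile, the conductor-like model lowers the barrier by 1.3 kcal/mol; SMD lowers it by 1.6 kcal/mol. For toluene, the conductor-like model lowers the barrier by 0.6 kcal/mol; SMD lowers it by 1.0 kcal/mol. In the conductor-like model the barrier comes out 0.7 kcal/mol lower in acetonitrile than in toluene. By charge is meant the IAO charge. The labelled atoms are the ring atoms as drawn, C3, S4, O5, C7 and N8: C3-O5 and S4-C7 break, C7-O5 rises to a double bond and C3-N8 gains triple-bond character. The labelled atoms bear 0.19 e less charge, whatever its sign, at the transition state than at the reactant end of the path. Of every 100 steps computed alike whose labelled atoms bear over 0.10 e less charge, signs aside, at the transition state, acetonitrile in the conductor-like model lowers the barrier in 31, leaves it about the same in 35 and raises it in 34: this step is one of the 31 with the lower barrier; in SMD acetonitrile lowers this step's barrier. With the geometries unchanged, a better level, ωB97M-V/def2-TZVP, gives this step a gas-phase barrier of 40.9 kcal/mol.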